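Bonds to make and break in `N#C[C:7]1=[C:11](C#N)[C@H:10]2[CH2:8][CH2:6][C@@H:1]1[CH:9]=[C:5]2c1cc(F)cc(F)c1>>N#C[c:7]1[c:11](C#N)[cH:10][c:5](-c2cc(F)cc(F)c2)[cH:9][cH:1]1.[CH2:8]=[CH2:6]`: C10-C8 and C1-C6 break, and C6-C8 rises to a double bond.

As drawn, from left to right, this step is a retro-Diels-Alder loss of an alkene from a bicyclooctadiene to an arene.

Left side: one molecule, a bicyclic skeleton with C1 and C10 as bridgeheads, each carrying one hydrogen, and three two-carbon bridges running between them. The saturated bridge is made of two methylene groups, C6 on C1 and C8 on C10. The second bridge is C7 and C11, drawn with a double bond between them, and a cyano group sits on each of those carbons. The third bridge is C9 and C5, also drawn with a double bond. C5 carries a difluorophenyl group and C9 carries a hydrogen. The aryl-bearing C5 stands next to C10 and two bonds away from C1, which makes the two breaking bonds different as drawn.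

Right side: two molecules. The small one is ethene, built from C8 and C6. The large one is a biaryl in which C1, C7, C11, C10, C5 and C9 make up a six-membered benzene ring, with the cyano groups on adjacent ring atoms. In that ring, C10-C11, C10-C5, C7-C1 and C1-C9, all drawn single on the left, gain double-bond character. C11-C7 and C9-C5, the drawn double bonds of the left side, are ordinary ring bonds of the benzene on the right.

Both reaction energies are taken between the separate, relaxed molecules of the two sides, the reactant side's energy being taken off the product side's; the geometries, the harmonic frequencies and the energies all come from one level, B3LYP-D3(BJ)/def2-SVP in the gas phase; the class is one in which one molecule becomes two.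

This step's reaction energy: 4.8 kcal/mol in electronic energy, 0.0 kcal/mol with zero-point energy; the correction is -4.8 kcal/mol.

The correction is a change in zero-point energy, the energy that every vibration keeps even at absolute zero: where one molecule splits, some of its vibrations turn into translation and rotation of the two parts, which takes from the product side's zero-point energy.

Over 8,144 computed steps of every class in which one molecule becomes two (up to 24 non-hydrogen atoms), around a median of -3.8 kcal/mol, four in five of the corrections lie from -5.0 kcal/mol to -2.4 kcal/mol; for a step whose class is not counted, that gives: electronic reaction energy less 3.8 kcal/mol, margin 1.4 kcal/mol.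

In this class by itself 149 steps are counted: a median correction of -4.4 kcal/mol, with four in five from -4.9 kcal/mol to -3.6 kcal/mol; this step's own correction lies inside that range.

On a further step of the class the estimate of the reaction energy with zero-point energy is its electronic reaction energy less 4.4 kcal/mol, give or take 0.8 kcal/mol, as far as that range reaches from the median; the two margins come from how far the corrections scatter; the error of the level itself is in neither.

The coarser rule, worked on this step, gives 1.0 kcal/mol where the calculation has 0.0 kcal/mol: 1.0 kcal/mol apart, inside the coarser rule's margin of 1.4 kcal/mol.

The class's rule yields 4.8 kcal/mol less 4.4 kcal/mol, that is 0.4 kcal/mol, and leaves 0.4 kcal/mol to the computed 0.0 kcal/mol: inside the class's margin of 0.8 kcal/mol; of the two the class's rule lands nearer.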